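Bonds to track in `N#Cc1ccc([C@H:7]2[CH:5]=[CH:6][O:9]2)cc1>>N#Cc1ccc(/[CH:7]=[CH:5]/[CH:6]=[O:9])cc1`: O9-C7 breaks, O9-C6 rises to a double bond, C5-C7 rises to a double bond, and C6-C5 drops to a single bond. The drawn reactant has a four-membered ring containing one oxygen, with a benzene ring carrying a cyano group attached to it. The drawn product is an open chain ending in an aldehyde. As drawn, from left to right, this step is a four-electron ring opening of a 2H-oxete.

What I want to pin down in these notes is what "the barrier" of this one saddle point actually is. How high is it in bare electronic energy? Where does it land once zero-point energy, enthalpy and free energy come in? What do the treatment of soft vibrations and the standard state do to it? And what happens on the same geometries at other levels and in a continuum solvent?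

Convention for everything below: energies are given in electronic energy at ωB97M-V/def2-TZVP//B3LYP-D3(BJ)/def2-SVP in the gas phase, unless something else is named, and a barrier is counted from the reactant at its lowest located minimum. The starting figure for the saddle point is a barrier of 22.4 kcal/mol in electronic energy above the reactant at its lowest located minimum at ωB97M-V/def2-TZVP//B3LYP-D3(BJ)/def2-SVP in the gas phase. With zero-point energy included, the step shows a barrier of 21.1 kcal/mol in electronic energy with zero-point energy above the reactant at its lowest located minimum at ωB97M-V/def2-TZVP//B3LYP-D3(BJ)/def2-SVP in the gas phase.

Enthalpy is the next kind of energy, and here the step has a barrier of 21.0 kcal/mol in enthalpy above the reactant at its lowest located minimum at ωB97M-V/def2-TZVP//B3LYP-D3(BJ)/def2-SVP in the gas phase.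

Free energy comes after that, and the calculation puts the step at a barrier of 21.7 kcal/mol in free energy (harmonic, 1 atm) above the reactant at its lowest located minimum at ωB97M-V/def2-TZVP//B3LYP-D3(BJ)/def2-SVP in the gas phase.

Now the soft vibrations. The treatment of low modes after Grimme places each vibration's entropy between that of a harmonic oscillator and that of a free rotor, the softer the vibration the closer to the rotor, while zero-point energy and enthalpy stay harmonic. This treatment yields a barrier of 21.3 kcal/mol in free energy (low modes after Grimme, 1 atm) above the reactant at its lowest located minimum at ωB97M-V/def2-TZVP//B3LYP-D3(BJ)/def2-SVP in the gas phase.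

The standard state is the remaining switch. With the low modes after Grimme, the step has a barrier of 21.3 kcal/mol in free energy (low modes after Grimme, 1 M) above the reactant at its lowest located minimum at ωB97M-V/def2-TZVP//B3LYP-D3(BJ)/def2-SVP in the gas phase.

Next I hold the structures and change the level. Keeping the structures of the saddle point and of the minima on both sides as B3LYP-D3(BJ)/def2-SVP gave them, the barrier in electronic energy above the reactant at its lowest located minimum in the gas phase is 18.1 kcal/mol at B3LYP-D3(BJ)/def2-SVP, 15.9 kcal/mol at B3LYP-D3(BJ)/def2-TZVP, 24.7 kcal/mol at M06-2X/6-311+G(d,p), 21.6 kcal/mol at ωB97X-D/6-311+G(d,p) and 22.4 kcal/mol at ωB97M-V/def2-TZVP. Taking two of the levels one at a time, set against B3LYP-D3(BJ)/def2-SVP, B3LYP-D3(BJ)/def2-TZVP//B3LYP-D3(BJ)/def2-SVP lowers the barrier, counted from the reactant at its lowest located minimum, by 2.1 kcal/mol, both in electronic energy in the gas phase. Then, set against B3LYP-D3(BJ)/def2-SVP, M06-2X/6-311+G(d,p)//B3LYP-D3(BJ)/def2-SVP raises the barrier, counted from the reactant at its lowest located minimum, by 6.6 kcal/mol, both in electronic energy in the gas phase.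

Continuum solvent comes last, still for this same saddle point. Here, going from the gas phase to a conductor-like polarizable continuum model of acetonitrile at B3LYP-D3(BJ)/def2-SVP, in electronic energy, lowers the barrier, counted from the reactant at its lowest located minimum, by 1.1 kcal/mol. Changing the solvent, going from the gas phase to a conductor-like polarizable continuum model of toluene at B3LYP-D3(BJ)/def2-SVP, in electronic energy, moves the barrier, counted from the reactant at its lowest located minimum, by 0.6 kcal/mol, which counts as about the same.

That leaves where the step leads. The step has a reaction energy in electronic energy between the minima at the two ends of the path at B3LYP-D3(BJ)/def2-SVP in the gas phase that comes to -32.3 kcal/mol. It also has a reaction energy in electronic energy between the minima at the two ends of the path at ωB97M-V/def2-TZVP//B3LYP-D3(BJ)/def2-SVP in the gas phase that comes to -26.2 kcal/mol.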